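I start with the drawing. The 3-pyridyl reaction is `Br[C:8]([CH:9]=[CH2:1])=[CH2:4].c1cncc(C[CH:3]=[O:7])c1>>Br[C:8]1=[CH:9][CH2:1][C@@H:3](Cc2cccnc2)[O:7][CH2:4]1`. The diene is `[CH2:1]=[CH:9][C:8](=[CH2:4])Br`. Bromine sits on C8, the inner carbon next to C4. C1 and C4 are the two methylene ends of the diene. The aldehyde is `[O:7]=[CH:3]Cc1cccnc1`. Its carbon C3 and its oxygen O7 are the other two atoms I watch. I read off two new bonds: C1-C3 forms and C4-O7 forms. C8, C9, C1, C3, O7 and C4 then make a ring of six atoms.

The second member keeps the diene and swaps the aldehyde for `[O:7]=[CH:3]CCc1ccccc1`. The change sits on C3 itself, an atom that takes on a new bond. In the 3-pyridyl member, one methylene joins C3 to the pyridine ring. In the benzyl member, two methylenes join C3 to a phenyl ring.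

What should that do? The forecaster reasoned that the aldehyde would act as the electron-poor partner. It reasoned that anything pulling electron density off C3 and O7 would ease the cycloaddition. It expected the pyridine ring to pull appreciably through its one methylene. It expected the phenyl ring to pull much more weakly from two methylenes away. The forecaster concluded that the 3-pyridyl member should have the lower barrier. It expected the advantage to stay modest, because the pull would pass through a saturated carbon.

Energies are given in electronic energy at ωB97M-V/def2-TZVP//B3LYP-D3(BJ)/def2-SVP in the gas phase and a barrier is counted from the separated molecules, unless something else is named. On the direction of the effect, the blind forecast that the 3-pyridyl member would have the lower barrier holds: the barrier in electronic energy above the separated molecules at ωB97M-V/def2-TZVP//B3LYP-D3(BJ)/def2-SVP in the gas phase for the 3-pyridyl member, 25.5 kcal/mol, is lower than that for the benzyl member, 27.5 kcal/mol. The blind forecast of 1.5 kcal/mol for the gap by which the 3-pyridyl member would lie below the other, both barriers taken in electronic energy above the separated molecules at ωB97M-V/def2-TZVP//B3LYP-D3(BJ)/def2-SVP in the gas phase, came out 0.5 kcal/mol too small, which counts as a hit. In the calculation, the barrier in electronic energy above the separated molecules at ωB97M-V/def2-TZVP//B3LYP-D3(BJ)/def2-SVP in the gas phase of the 3-pyridyl member lies 2.0 kcal/mol below that of the benzyl member.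

Now I look at each transition state. Each one is exo, its reacting atoms in a ring of six. The group stands on C3. The bond to ask about is C1-C3, then C4-O7. The bond orders are of Wiberg's kind, in the IAO basis, at B3LYP-D3(BJ)/def2-SVP. The two members are about the same in the C1-C3 distance, the C4-O7 distance, the share of its change in bond order that C1-C3 has made and the share of its change in bond order that C4-O7 has made, all at the transition state.

Next, the place on the path. The transition state is central in both members.

Where does the step end? The reaction energy in electronic energy between the separate, relaxed molecules of the two sides at ωB97M-V/def2-TZVP//B3LYP-D3(BJ)/def2-SVP in the gas phase for the benzyl member, -29.7 kcal/mol, and that for the 3-pyridyl member, -29.9 kcal/mol, are about the same.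

One more look at the two barriers remains. The barrier in electronic energy above the separated molecules at B3LYP-D3(BJ)/def2-SVP in the gas phase for the benzyl member, 21.8 kcal/mol, is higher than that for the 3-pyridyl member, 19.5 kcal/mol.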